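In `C[C:3]1=[CH:9][CH:7]=[C:1](C2CC2)[CH2:2][S:10](=O)(=O)[CH2:8]1>>C[C:3](/[CH:9]=[CH:7]\[C:1](C1CC1)=[CH2:2])=[CH2:8].O=[S:10]=O`, the sulfonyl group of the reactant stands between two methylene carbons, C2 and C8; the neighbour of C2 is C1, which bears a cyclopropyl group, and the neighbour of C8 is C3, which bears a methyl group. As drawn, from left to right, this step is a cheletropic loss of sulfur dioxide from a 2,7-dihydrothiepine 1,1-dioxide to a hexa-1,3,5-triene whose middle double bond is cis along the chain. The reactant, `C[C:3]1=[CH:9][CH:7]=[C:1](C2CC2)[CH2:2][S:10](=O)(=O)[CH2:8]1`, is a single seven-membered ring of six carbons and one sulfur. Its two carbon-carbon double bonds lie between C3 and C9 and between C7 and C1, and the single bond C7-C9 joins them. Two molecules stand on the product side: the open-chain triene `[CH2:8]=[C:3](C)/[CH:9]=[CH:7]\[C:1](=[CH2:2])C1CC1` and sulfur dioxide, `O=[S:10]=O`, in which S10 is double-bonded to two oxygen atoms. The carbon chain of the triene runs from C2 through C1, C7, C9 and C3 to C8, with a methylene end at C2 and another at C8. C2-S10 breaks, and C8-S10 breaks. No atoms that were apart in the reactant are bonded on the product side. C2-C1 rises to a double bond, as do C7-C9 and C3-C8. C1-C7 drops to a single bond, and C9-C3 drops to a single bond. C7 and C9 each bear one hydrogen. Each reaction energy is taken between the separate, relaxed molecules of the two sides; the comparison is of electronic energies in the gas phase; the geometries come from B3LYP-D3(BJ)/def2-SVP and stay the same at both levels. For this step the calculation gives a reaction energy of 14.8 kcal/mol at B3LYP/def2-SVP and of 24.4 kcal/mol at B3LYP-D3(BJ)/def2-SVP: the reaction energy shifts by +9.6 kcal/mol. Within the class, over 137 counted steps, the shift has a median of +8.9 kcal/mol, eight of ten from +8.4 kcal/mol to +9.9 kcal/mol; this step, one of those counted, lies inside that span. As to a further step of the class, the estimate of the reaction energy at B3LYP-D3(BJ)/def2-SVP is the value at B3LYP/def2-SVP plus 8.9 kcal/mol, usually to within 1.0 kcal/mol (how far the span above reaches from its median); what the margin covers is the shift's spread among the counted steps, not the error of either level. Worked on this step, 14.8 kcal/mol plus 8.9 kcal/mol makes 23.7 kcal/mol; the calculation at B3LYP-D3(BJ)/def2-SVP has 24.4 kcal/mol, a gap of 0.7 kcal/mol, inside the margin.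

How often such an estimate holds was counted on some computed cases of the class; for further cases it may hold less often.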